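As someone who makes molecules, I start with the frontier orbitals of the two reagents: partner A is `CCC/[C:3](C)=[S+:7]/[O-:8]`, which bears C3, S7 and O8, and partner B is `C[C:4]#[C:1]c1ncco1`, which bears C1 and C4. For partner A the calculation places the HOMO of partner A at -6.3 eV at B3LYP-D3(BJ)/def2-SVP and the LUMO of partner A at -1.7 eV at B3LYP-D3(BJ)/def2-SVP. For partner B it has the HOMO of partner B at -6.4 eV at B3LYP-D3(BJ)/def2-SVP and the LUMO of partner B at -1.0 eV at B3LYP-D3(BJ)/def2-SVP. Pairing the filled orbital of one with the empty orbital of the other, which combination lies closest? The gap from the HOMO of partner B to the LUMO of partner A at B3LYP-D3(BJ)/def2-SVP, 4.7 eV, is smaller than the gap from the HOMO of partner A to the LUMO of partner B at B3LYP-D3(BJ)/def2-SVP, 5.3 eV.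

Now the structures, with the reacting atoms numbered: `CCC/[C:3](C)=[S+:7]/[O-:8].C[C:4]#[C:1]c1ncco1>>CCC[C@:3]1(C)[S:7][O:8][C:4](C)=[C:1]1c1ncco1`. The step drawn here, read from left to right, is a 1,3-dipolar cycloaddition of a sulfine (a thiocarbonyl oxide) to an alkyne.

In partner A, C3 carries a methyl group and a propyl group and is double-bonded to S7. S7 holds the formal positive charge, and O8 on sulfur holds the negative one. In partner B, C4 carries a methyl group, C1 carries the oxazole ring, and a triple bond joins the two. Two bonds form: C3-C1 and O8-C4. C3, S7, O8, C4 and C1 then make up a new five-membered ring. C3-S7 drops to a single bond, and C1-C4 ends as a double bond.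

How long are the new bonds at the saddle point? How far has each come? Which partner gives up charge on the way there? And what does the climb cost?

The optimised saddle point has C3-C1 at 2.37 Å and O8-C4 at 2.00 Å at the transition state. Those distances compare with C3-C1 at 1.53 Å at the product end of the path and O8-C4 at 1.35 Å. By bond order is meant the Wiberg bond order in the IAO basis, by charge the IAO charge, at B3LYP-D3(BJ)/def2-SVP. The new bonds stand at a C3-C1 bond order of 0.26 at the transition state and an O8-C4 bond order of 0.36. C3-C1 has covered 27% of the way to its product bond order, and O8-C4 has covered 33% of the way to its product bond order. The saddle point is early. The three bonds of the original framework carry a C3-S7 bond order of 1.33 at the transition state, a C1-C4 bond order of 2.31 and an S7-O8 bond order of 1.10.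

Which way has charge moved by this point? Partner A has given up 0.05 e of charge at the transition state, and partner B has taken up 0.05 e of charge at the transition state. The path runs in one stage.

Now the cost. Energies are given in electronic energy at ωB97M-V/def2-TZVP//B3LYP-D3(BJ)/def2-SVP in the gas phase, unless something else is named, and a barrier is counted from the complex of the two partners. For this step the calculation arrives at a 28.1 kcal/mol barrier in electronic energy above the complex of the two partners at ωB97M-V/def2-TZVP//B3LYP-D3(BJ)/def2-SVP in the gas phase. At the end of the step stands a reaction energy in electronic energy between the minima at the two ends of the path at ωB97M-V/def2-TZVP//B3LYP-D3(BJ)/def2-SVP in the gas phase that comes to -45.7 kcal/mol.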